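Which bonds have to be made and which broken in `CC[C:6](=[CH2:1])[CH:5]=[O:8].C1C[CH:3]=[CH:2]1>>CC[C:6]1=[CH:5][O:8][C@H:3]2CC[C@H:2]2[CH2:1]1`, and what stands at each labelled atom?

Two bonds have to be made, C1-C2 and O8-C3. As drawn, from left to right, this step is a hetero-Diels-Alder reaction of a heterodiene with an alkene. The heterodiene is `[CH2:1]=[C:6]([CH:5]=[O:8])CC`, an open-chain aldehyde whose four-atom chain runs C1, C6, C5, O8. C1 is a methylene end, C6 carries the ethyl group, C5 is the aldehyde carbon with its one hydrogen, and O8 is the carbonyl oxygen. The alkene is `[CH:3]1=[CH:2]CC1`, cyclobutene, a four-membered ring with its double bond between C2 and C3; each of these two carbons bears one hydrogen and is joined to a ring methylene. The product side holds one molecule, `CC[C:6]1=[CH:5][O:8][C@H:3]2CC[C@H:2]2[CH2:1]1`. No pair of atoms comes apart: what breaks is one of the two links in each of three double bonds. C1-C6 drops to a single bond, C5-O8 drops to a single bond, and C2-C3 drops to a single bond, while C6-C5 rises to a double bond. The new six-membered ring holds O8, C5, C6, C1, C2 and C3, and it shares the C2-C3 bond with the four-membered ring. O8 is now a ring oxygen linking C5 to C3.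

A reaction energy is the difference between the separate, relaxed molecules of the two sides; all energies are electronic energies in the gas phase; the geometries come from B3LYP-D3(BJ)/def2-SVP and stay the same at both levels. For this step the calculation gives a reaction energy of -27.9 kcal/mol at B3LYP/def2-SVP and of -34.6 kcal/mol at B3LYP-D3(BJ)/def2-SVP: a shift of -6.7 kcal/mol. For this class (174 counted steps), the median shift is -6.8 kcal/mol, with eight of ten between -8.8 kcal/mol and -5.6 kcal/mol; this step is among those counted and lies inside that span. On a further step of the class, the class's rule gives that step's reaction energy at B3LYP-D3(BJ)/def2-SVP as the one at B3LYP/def2-SVP less 6.8 kcal/mol, allowing 2.0 kcal/mol, as far as that span reaches from the median; it is the shift's spread that the margin measures: how near either level comes to the true value is another matter. This step by the rule: -27.9 kcal/mol less 6.8 kcal/mol comes to -34.7 kcal/mol; at B3LYP-D3(BJ)/def2-SVP the calculation gives -34.6 kcal/mol; the difference, 0.1 kcal/mol, is inside the margin.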